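`C/[N+:6]([CH2-:3])=[CH:1]\C.COC(=O)C[C:8]#[C:7]C`

Both reactions start from the same ylide, `[CH2-:3]/[N+:6](C)=[CH:1]/C`, in which N6 stands between a methylene end at C3 and a methyl-bearing end at C1, and carries a methyl of its own. Its partner is an alkyne with a methyl on C7 and the varied group on C8: the (methoxycarbonyl)methyl group in `CC#CCC(=O)OC`, the isopropyl group in `CC#CC(C)C`. Drawn for the (methoxycarbonyl)methyl member, the reaction is `C/[N+:6]([CH2-:3])=[CH:1]\C.COC(=O)C[C:8]#[C:7]C>>COC(=O)C[C:8]1=[C:7](C)[CH2:3][N:6](C)[C@H:1]1C`.

Which bonds must change? C1-C8 forms and C3-C7 forms, so a ring of five atoms closes through C1, C8, C7, C3 and N6. C1-N6 drops to a single bond, and C7-C8 drops from a triple to a double bond.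

Where does the change sit? The varied group stands directly on C8, an atom that gains a bond. In one member a methylene joins C8 to the ester group; in the other, the central carbon of the isopropyl group is bonded to C8 and bears two methyls.

What should that do to the barrier? The forecaster reasoned that the barrier would depend mainly on how easily the alkyne accepts electron density from the ylide. It reasoned that the isopropyl group would release electron density and work against the reaction. The forecaster also expected this branched group to stand in the way of the new bond at C8. It argued that the ester carbonyl would pull electron density through the methylene, and that the methylene would be slimmer at C8. The forecaster concluded that the (methoxycarbonyl)methyl member should have the lower barrier. It guessed a size for the gap as well.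

Unless something else is named, barriers are counted from the separated molecules and given in electronic energy, in the gas phase, at ωB97M-V/def2-TZVP//B3LYP-D3(BJ)/def2-SVP. On the order of the two members, the blind forecast that the (methoxycarbonyl)methyl member would have the lower barrier holds: the barrier in electronic energy above the separated molecules at ωB97M-V/def2-TZVP//B3LYP-D3(BJ)/def2-SVP in the gas phase for the isopropyl member, 0.9 kcal/mol, is higher than that for the (methoxycarbonyl)methyl member, -2.3 kcal/mol. The blind forecast of 1.5 kcal/mol for the gap by which the (methoxycarbonyl)methyl member would lie below the other, both barriers taken in electronic energy above the separated molecules at ωB97M-V/def2-TZVP//B3LYP-D3(BJ)/def2-SVP in the gas phase, came out 1.7 kcal/mol too small, which counts as a hit. Going from one group to the other on C8, the barrier in electronic energy above the separated molecules at ωB97M-V/def2-TZVP//B3LYP-D3(BJ)/def2-SVP in the gas phase of the isopropyl member lies 3.2 kcal/mol above that of the (methoxycarbonyl)methyl member.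

What do the two transition states look like? By bond order is meant the Wiberg bond order in the IAO basis, by charge the IAO charge, at B3LYP-D3(BJ)/def2-SVP. The group stands on C8. The next bond to ask about is C1-C8, with C3-C7 as its partner. C3-C7 at the transition state of the (methoxycarbonyl)methyl member, 2.49 Å, is shorter than C1-C8, 2.58 Å, and C3-C7 and C1-C8 are about equally far along at the transition state of the (methoxycarbonyl)methyl member. C1-C8 at the transition state of the isopropyl member, 2.59 Å, is longer than C3-C7, 2.51 Å, and at the transition state of the isopropyl member, C3-C7 and C1-C8 are about equally far along. The two members are about the same in the C1-C8 distance, the C3-C7 distance, the charge on C1, the charge on C3 and the charge on C8, all at the transition state.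

What sits on C7, the alkyne carbon with the methyl in both members? The (methoxycarbonyl)methyl member shows a charge of -0.06 e on C7 at the transition state of the (methoxycarbonyl)methyl member, and the isopropyl member shows a charge of -0.08 e on C7 at the transition state of the isopropyl member.

Where on the path do these saddle points stand? The transition state is early in both members.

Where does the step end? The products are `COC(=O)CC1=C(C)CN(C)[C@H]1C` and `CC1=C(C(C)C)[C@H](C)N(C)C1`. For these two ends of the path, the reaction energy in electronic energy between the separate, relaxed molecules of the two sides at ωB97M-V/def2-TZVP//B3LYP-D3(BJ)/def2-SVP in the gas phase for the isopropyl member, -87.3 kcal/mol, is higher than that for the (methoxycarbonyl)methyl member, -91.7 kcal/mol.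

A second pair of barriers comes from the method of the geometries: the barrier in electronic energy above the separated molecules at B3LYP-D3(BJ)/def2-SVP in the gas phase for the isopropyl member, -1.3 kcal/mol, is higher than that for the (methoxycarbonyl)methyl member, -5.5 kcal/mol.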